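`Cl[C:2]1=[CH:9][CH:1]=[CH:4]C1.NC(=O)[CH:7]=[CH2:6]`

Student: How high is the barrier of this cycloaddition, and how does the number depend on the level that is asked?

Tutor: Begin with the ring of atoms in which the bonds change. At the saddle point the reacting atoms C2, C9, C1, C4, C7 and C6 form a ring of six atoms, with the amide carbonyl group s-cis to the C6-C7 double bond and the approach endo. Four of these atoms come from the chlorinated diene `Cl[C:2]1=[CH:9][CH:1]=[CH:4]C1`, where the chlorine stands on C2. The other two, C6 and C7, come from the alkene `NC(=O)[CH:7]=[CH2:6]`, where C7 carries the amide group and C6 is the methylene end.

Now read the changes off the drawn structures. C2-C6 forms and C4-C7 forms, which closes the bicyclic product `NC(=O)[C@@H:7]1[C@H:4]2C[C@:2](Cl)([CH:9]=[CH:1]2)[CH2:6]1`. C2-C9 drops to a single bond, C1-C4 drops to a single bond, and so does C6-C7. C9-C1 rises to a double bond.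

The saddle point and the minima on both sides were optimised once, and every further level is a single point on those structures. A convention comes before any energy: unless something else is named, an energy here is an electronic energy at B3LYP-D3(BJ)/def2-SVP in the gas phase, and a barrier is counted from the separated molecules.

What does the geometry's own level give for the climb? For this step the answer is a 7.9 kcal/mol barrier in electronic energy above the separated molecules at B3LYP-D3(BJ)/def2-SVP in the gas phase, and the energy of the whole step is a -29.1 kcal/mol reaction energy in electronic energy between the separate, relaxed molecules of the two sides at B3LYP-D3(BJ)/def2-SVP in the gas phase.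

What do the two other levels say of the same structures? The second level yields a 13.2 kcal/mol barrier in electronic energy above the separated molecules at ωB97M-V/def2-TZVP//B3LYP-D3(BJ)/def2-SVP in the gas phase. As for the difference, set against B3LYP-D3(BJ)/def2-SVP, ωB97M-V/def2-TZVP//B3LYP-D3(BJ)/def2-SVP raises the barrier, counted from the separated molecules, by 5.4 kcal/mol, both in electronic energy in the gas phase. Its value for the whole step is a -31.8 kcal/mol reaction energy in electronic energy between the separate, relaxed molecules of the two sides at ωB97M-V/def2-TZVP//B3LYP-D3(BJ)/def2-SVP in the gas phase.

The third level returns a 15.9 kcal/mol barrier in electronic energy above the separated molecules at ωB97X-D/def2-TZVP//B3LYP-D3(BJ)/def2-SVP in the gas phase, with a -29.4 kcal/mol reaction energy in electronic energy between the separate, relaxed molecules of the two sides at ωB97X-D/def2-TZVP//B3LYP-D3(BJ)/def2-SVP in the gas phase. Set against B3LYP-D3(BJ)/def2-SVP, ωB97X-D/def2-TZVP//B3LYP-D3(BJ)/def2-SVP raises the barrier, counted from the separated molecules, by 8.0 kcal/mol, both in electronic energy in the gas phase.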